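Three bonds are at stake in `Fc1ccccc1[S@@:8](=[O:5])[S:7][CH:6]1CCCC1>>Fc1ccccc1[S:8][OH:5].C1CC[C:6](=[S:7])C1`: H6-O5 forms, H6-C6 breaks and S7-S8 breaks. As drawn, from left to right, this step is a syn elimination of a thiosulfinate over five centres, giving a thiocarbonyl compound and a sulfenic acid. Reading the drawing the way I read any substrate, S8 carries the fluorinated benzene ring, O5 and S7, and S7 is joined to C6, a carbon of the five-membered carbon ring that also bears H6. H6 leaves C6 and ends up on O5. S8-O5 drops to a single bond, and C6-S7 rises to a double bond. The carbon ring leaves as the thiocarbonyl compound `[S:7]=[C:6]1CCCC1`, and the fluorinated benzene ring ends up in the sulfenic acid `[OH:5][S:8]c1ccccc1F`. At the saddle point the reacting atoms form a ring of five atoms: H6, C6, S7, S8 and O5.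

The saddle point and the minima on both sides were optimised at B3LYP-D3(BJ)/def2-SVP in gas phase. Every other level below is a single point on those same structures, so the atoms stay where they are and only the way of getting the energy changes. Anyone planning to make or handle this compound asks for the barrier. How high is it for this step? What does the reaction energy come to? And how far do those two numbers differ from one level to the next?

What follows is electronic energy at B3LYP-D3(BJ)/def2-SVP in the gas phase, with each barrier counted from the reactant at its lowest located minimum, wherever nothing else is named. The calculation opens the count with a barrier that comes to 15.7 kcal/mol above the reactant at its lowest located minimum, in electronic energy at B3LYP-D3(BJ)/def2-SVP in the gas phase. For the two sides of the drawn reaction it gives a 9.0 kcal/mol reaction energy between the separate, relaxed molecules of the two sides, in electronic energy at B3LYP-D3(BJ)/def2-SVP in the gas phase.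

Now keep the functional and swap the basis set. With that swap the step has a barrier that comes to 19.9 kcal/mol above the reactant at its lowest located minimum, in electronic energy at B3LYP-D3(BJ)/6-31G(d)//B3LYP-D3(BJ)/def2-SVP in the gas phase. Between the two sides stands an 11.4 kcal/mol reaction energy between the separate, relaxed molecules of the two sides, in electronic energy at B3LYP-D3(BJ)/6-31G(d)//B3LYP-D3(BJ)/def2-SVP in the gas phase. In electronic energy in the gas phase, the change from B3LYP-D3(BJ)/def2-SVP to B3LYP-D3(BJ)/6-31G(d)//B3LYP-D3(BJ)/def2-SVP raises the barrier, counted from the reactant at its lowest located minimum, by 4.2 kcal/mol.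

In the two remaining levels, both functional and basis set differ from those used for the structures. Take M06-2X/def2-TZVP as the third level. On the same structures the step has a barrier that comes to 26.0 kcal/mol above the reactant at its lowest located minimum, in electronic energy at M06-2X/def2-TZVP//B3LYP-D3(BJ)/def2-SVP in the gas phase. For the reaction itself the single points yield an 11.7 kcal/mol reaction energy between the separate, relaxed molecules of the two sides, in electronic energy at M06-2X/def2-TZVP//B3LYP-D3(BJ)/def2-SVP in the gas phase. In electronic energy in the gas phase, the change from B3LYP-D3(BJ)/def2-SVP to M06-2X/def2-TZVP//B3LYP-D3(BJ)/def2-SVP raises the barrier, counted from the reactant at its lowest located minimum, by 10.3 kcal/mol.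

The fourth level is PBE0-D3(BJ)/def2-TZVP. Here the saddle point carries a barrier that comes to 24.5 kcal/mol above the reactant at its lowest located minimum, in electronic energy at PBE0-D3(BJ)/def2-TZVP//B3LYP-D3(BJ)/def2-SVP in the gas phase. The two sides come with a 19.0 kcal/mol reaction energy between the separate, relaxed molecules of the two sides, in electronic energy at PBE0-D3(BJ)/def2-TZVP//B3LYP-D3(BJ)/def2-SVP in the gas phase. In electronic energy in the gas phase, the change from B3LYP-D3(BJ)/def2-SVP to PBE0-D3(BJ)/def2-TZVP//B3LYP-D3(BJ)/def2-SVP raises the barrier, counted from the reactant at its lowest located minimum, by 8.8 kcal/mol.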